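`Br[C:8]#[N+:1][O-:6].CO[C:2]1=[CH:5]CCCC1`

Two bonds have to form here, one from C8 and one from O6, and each ends on a carbon of the C2-C5 double bond. As they close, C2-C5 drops to a single bond. C8-N1, drawn as a triple bond, ends as a double bond. No bond breaks outright. The three-atom unit comes from `Br[C:8]#[N+:1][O-:6]`: bromine sits on C8, C8 is joined to N1, and N1 is joined to O6, with the formal positive charge on N1 and the formal negative charge on O6. The two-carbon unit comes from `CO[C:2]1=[CH:5]CCCC1`, a six-membered ring in which C2 bears the methoxy group and C5 bears one hydrogen. The two ends of the first unit can meet the two carbons of the second in two ways, and those two ways are the fork.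

On the methoxy-bearing carbon at carbon path, C8-C2 and O6-C5 are the new bonds: `Br[C:8]#[N+:1][O-:6].CO[C:2]1=[CH:5]CCCC1>>CO[C@:2]12CCCC[C@H:5]1[O:6][N:1]=[C:8]2Br`. There C8 ends up on the carbon with the methoxy group and O6 on the carbon with the hydrogen, giving `CO[C@:2]12CCCC[C@H:5]1[O:6][N:1]=[C:8]2Br`. On the methoxy-bearing carbon at oxygen path the pairing is exchanged, and C8-C5 and O6-C2 are the new bonds: `Br[C:8]#[N+:1][O-:6].CO[C:2]1=[CH:5]CCCC1>>CO[C@:2]12CCCC[C@H:5]1[C:8](Br)=[N:1][O:6]2`. Its product, `CO[C@:2]12CCCC[C@H:5]1[C:8](Br)=[N:1][O:6]2`, has the ring oxygen and the methoxy group on one carbon. Each product holds a new ring of five atoms, made of C2, C5, O6, N1 and C8, and shares the C2-C5 bond with the six-membered ring. In each, bromine stays on C8, and the double bond of the new ring lies between C8 and N1.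

By bond order is meant the Wiberg bond order in the IAO basis, by charge the IAO charge, at B3LYP-D3(BJ)/def2-SVP. With that settled, three questions are open. How far have the new bonds come at each transition state? How high is each barrier? Where do the two transition states differ in the charges on the reacting atoms?

At both transition states the reacting atoms form a ring of five atoms. What happens when C8 approaches C2 and O6 approaches C5? C8-C2 has made 26% of its change in bond order at the transition state of the methoxy-bearing carbon at carbon path, and O6-C5 has made 22% of its change in bond order. And when C8 approaches C5 and O6 approaches C2? C8-C5 has made 24% of its change in bond order at the transition state of the methoxy-bearing carbon at oxygen path, and O6-C2 has made 11% of its change in bond order. As for the position of these saddle points along the reaction, the transition state is early in both paths.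

Now the heights of the two saddle points, both counted from one pair of starting molecules. Unless something else is named, an energy here is an electronic energy at ωB97M-V/def2-TZVP on geometries from B3LYP-D3(BJ)/def2-SVP in the gas phase, and a barrier is counted from the separated molecules. In the calculation, the barrier in electronic energy above the separated molecules at ωB97M-V/def2-TZVP//B3LYP-D3(BJ)/def2-SVP in the gas phase on the methoxy-bearing carbon at carbon path, 16.4 kcal/mol, and that on the methoxy-bearing carbon at oxygen path, 17.0 kcal/mol, are about the same. Seen as a gap, the barrier in electronic energy above the separated molecules at ωB97M-V/def2-TZVP//B3LYP-D3(BJ)/def2-SVP in the gas phase of the methoxy-bearing carbon at oxygen path and that of the methoxy-bearing carbon at carbon path lie 0.6 kcal/mol apart, which counts as about the same. The methoxy-bearing carbon at carbon path and the methoxy-bearing carbon at oxygen path lie too close to name a winner.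

What sets the two transition states apart in charge? For the carbon terminus of the three-atom unit, the charge on C8 at the transition state of the methoxy-bearing carbon at oxygen path, -0.12 e, is more positive than that at the transition state of the methoxy-bearing carbon at carbon path, -0.15 e. For its oxygen terminus, the charge on O6 at the transition state of the methoxy-bearing carbon at oxygen path, -0.38 e, is more negative than that at the transition state of the methoxy-bearing carbon at carbon path, -0.33 e. The carbons of the former double bond carry a charge of 0.20 e on C2 at the transition state of the methoxy-bearing carbon at carbon path and a charge of -0.16 e on C5. Those two atoms carry a charge of 0.23 e on C2 at the transition state of the methoxy-bearing carbon at oxygen path and a charge of -0.20 e on C5.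

The two products differ in connectivity: one has C8 on the methoxy-bearing carbon, the other has O6 there. How do they stand in energy? According to the calculation, the reaction energy in electronic energy between the separate, relaxed molecules of the two sides at ωB97M-V/def2-TZVP//B3LYP-D3(BJ)/def2-SVP in the gas phase on the methoxy-bearing carbon at carbon path, -54.3 kcal/mol, is higher than that on the methoxy-bearing carbon at oxygen path, -61.9 kcal/mol. And the barriers at the level that supplied the geometries? Here, the barrier in electronic energy above the separated molecules at B3LYP-D3(BJ)/def2-SVP in the gas phase on the methoxy-bearing carbon at carbon path, 10.6 kcal/mol, and that on the methoxy-bearing carbon at oxygen path, 10.8 kcal/mol, are about the same.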